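`CC[c:2]1o[cH:8][cH:4][cH:3]1.C1COC([CH:1]=[O:6])O1`

Start with the ring of six reacting atoms at the transition state, C2, C3, C4, C8, C1 and O6, in this step: `CC[c:2]1o[cH:8][cH:4][cH:3]1.C1COC([CH:1]=[O:6])O1>>CC[C@@:2]12O[C@@H:8]([CH:4]=[CH:3]1)[C@H:1](C1OCCO1)[O:6]2`. Look at the left side first. C2 carries the ethyl group, C2 and C8 are the two ring carbons next to the ring oxygen, and C1 and O6 are the carbon and oxygen of the aldehyde group. What must change? C8-C1 forms and C2-O6 forms, so two new bonds close the ring. C1-O6 drops to a single bond, C8-C4 and C3-C2 each drop to a single bond, and C4-C3 rises to a double bond. The shape of this transition state is exo.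

The step drawn here, read from left to right, is a hetero-Diels-Alder reaction of a diene with a heterodienophile.

Now, how high is the barrier of this step? And when you quote "the barrier", which number do you mean? One saddle point stands behind every value you are about to meet; the structure stays the same, and what you vary is the kind of energy you read from it. Here the level is ωB97M-V/def2-TZVP//B3LYP-D3(BJ)/def2-SVP in the gas phase, energies are told in electronic energy and a barrier is measured from the separated molecules, save where something else is named.

Begin with the bare electronic energy, where the calculation finds a barrier that comes to 16.6 kcal/mol above the separated molecules, in electronic energy at ωB97M-V/def2-TZVP//B3LYP-D3(BJ)/def2-SVP in the gas phase. What comes next? The zero-point energy, and with it the saddle point stands at a barrier that comes to 18.3 kcal/mol above the separated molecules, in electronic energy with zero-point energy at ωB97M-V/def2-TZVP//B3LYP-D3(BJ)/def2-SVP in the gas phase. Then take enthalpy, which brings you to a barrier that comes to 17.4 kcal/mol above the separated molecules, in enthalpy at ωB97M-V/def2-TZVP//B3LYP-D3(BJ)/def2-SVP in the gas phase.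

The free energy of activation is the gap in Gibbs energy between the saddle point and the separated molecules in their chosen standard state. For this step you get a barrier that comes to 32.3 kcal/mol above the separated molecules, in free energy (harmonic, 1 atm) at ωB97M-V/def2-TZVP//B3LYP-D3(BJ)/def2-SVP in the gas phase. What about the low modes? Treat them the other way and you have a barrier that comes to 32.6 kcal/mol above the separated molecules, in free energy (low modes after Grimme, 1 atm) at ωB97M-V/def2-TZVP//B3LYP-D3(BJ)/def2-SVP in the gas phase. One choice remains, the standard state. With the harmonic treatment, the new standard state gives a barrier that comes to 30.4 kcal/mol above the separated molecules, in free energy (harmonic, 1 M) at ωB97M-V/def2-TZVP//B3LYP-D3(BJ)/def2-SVP in the gas phase. With the Grimme treatment, it gives a barrier that comes to 30.8 kcal/mol above the separated molecules, in free energy (low modes after Grimme, 1 M) at ωB97M-V/def2-TZVP//B3LYP-D3(BJ)/def2-SVP in the gas phase.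

And where does the step lead? The calculation finds a reaction energy that comes to -0.6 kcal/mol between the minima at the two ends of the path, in electronic energy at ωB97M-V/def2-TZVP//B3LYP-D3(BJ)/def2-SVP in the gas phase. It also finds a reaction energy that comes to 6.3 kcal/mol between the minima at the two ends of the path, in electronic energy at B3LYP-D3(BJ)/def2-SVP in the gas phase.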